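Which bonds have to be made and broken, named by their atom labels, in `C=C[N:3]=[N+:1]=[N-:8].COC(=O)C[C:7]#[C:9]C>>C=C[n:3]1[n:1][n:8][c:7](CC(=O)OC)[c:9]1C`, and where does the barrier of this step stand within its class?

The step drawn here, read from left to right, is a 1,3-dipolar cycloaddition of an azide to an alkyne.

Two bonds form, N3-C9 and N8-C7, and the drawing marks no bond that breaks outright. The first reactant is vinyl azide: its vinyl group stands on N3, N1 is the central nitrogen of the chain and bears the formal positive charge, and N8 is the terminal nitrogen and bears the formal negative charge. The second reactant is an internal alkyne. Its C9 carries a methyl group, and its C7 carries a methylene group bonded to a methyl ester group. N3-C9 joins the nitrogen with the vinyl group to the carbon with the methyl group. N8-C7 joins the terminal nitrogen to the carbon with the ester side chain. The product is a triazole whose ring of five atoms runs N3, N1, N8, C7, C9. N3-N1 and N1-N8 are drawn double in the azide and as ring bonds in the product, and C9-C7 is drawn triple in the alkyne and as a ring bond in the product.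

Every structure stays as optimised in the gas phase; a solvent model changes the energy alone; barriers are told in electronic energy, at B3LYP-D3(BJ)/def2-SVP; barriers are heights above the separated molecules.

In the gas phase this step's barrier is 13.0 kcal/mol; in a conductor-like polarizable continuum model of toluene it is 14.6 kcal/mol: the change of medium shifts the barrier by +1.6 kcal/mol.

With 486 steps of this class counted, the median of the shifts is +1.1 kcal/mol, and +0.6 kcal/mol to +1.7 kcal/mol is the span of eight in ten; this step, itself counted, lies within that span.

For a further step that belongs to this class, add 1.1 kcal/mol to the value in the gas phase, and the result estimates that step's barrier in the conductor-like model of toluene; that estimate has a margin of 0.6 kcal/mol, the farthest that the span runs from its median; no error of a continuum model is in that margin, only the spread of the shift; more than half of the median shift is margin here (0.6 kcal/mol of 1.1 kcal/mol): the direction carries to a further step, the size much less so.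

For the step at hand, 13.0 kcal/mol plus 1.1 kcal/mol gives 14.1 kcal/mol, while the conductor-like model of toluene gives 14.6 kcal/mol, so that 0.5 kcal/mol lies between the two, inside the margin; had nothing been added, 1.6 kcal/mol would lie between the two.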